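How high is the barrier of this step, and what does "the barrier" mean when it can be quoted as several numbers?

Start with the two molecules as drawn, `CC/[CH:9]=[N+:6](/C)[O-:2]` and `O=[N+]([O-])[C:5]1=[CH:3]CCC1`. In the nitrone, C9 carries an ethyl group and one hydrogen, and it is double-bonded to N6. N6 carries a methyl group and O2, with a positive formal charge on N6 and a negative one on O2. In the alkene, C5 carries a nitro group and is double-bonded to C3, which carries one hydrogen. Both of these carbons belong to a five-membered ring.

Now put the two sides together: `CC/[CH:9]=[N+:6](/C)[O-:2].O=[N+]([O-])[C:5]1=[CH:3]CCC1>>CC[C@@H:9]1[N:6](C)[O:2][C@@:5]2([N+](=O)[O-])CCC[C@@H:3]12`. C9-C3 and O2-C5 form, while C9-N6 and C3-C5 each drop to a single bond. As drawn, from left to right, this step is a 1,3-dipolar cycloaddition of a nitrone to an alkene. The ring that holds the reacting double bond sits under the dipole's middle atom, and the group on that ring's reacting carbon points away from that atom.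

From the structures alone, one would expect the nitro group to lower the alkene's empty orbital. The forecaster reasoned that this should make the barrier lower than for an unactivated alkene. The forecaster thought that the trisubstituted cyclic alkene and the acyclic nitrone should make the approach somewhat harder. The forecaster reasoned that two pi bonds would become two sigma bonds and that the step should release energy. The forecaster argued that lost conjugation between the nitro group and the alkene should reduce that gain and that the bicyclic framework with its fully substituted C5 should reduce it further.

So we arrive at the barrier itself. Energies are given in electronic energy at ωB97M-V/def2-TZVP//B3LYP-D3(BJ)/def2-SVP in the gas phase and a barrier is counted from the separated molecules, unless something else is named. On that footing the calculation gives a barrier that comes to 13.6 kcal/mol in electronic energy above the separated molecules at ωB97M-V/def2-TZVP//B3LYP-D3(BJ)/def2-SVP in the gas phase. The blind forecast of 13.0 kcal/mol for the barrier in electronic energy above the separated molecules at ωB97M-V/def2-TZVP//B3LYP-D3(BJ)/def2-SVP in the gas phase lies 0.6 kcal/mol under the calculated value and counts as a hit.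

Next, ask where the count begins. The two partners can settle into a complex at the reactant end of the path, and that minimum is a second starting point. Counted from there, the step has a barrier that comes to 19.8 kcal/mol in electronic energy above the complex of the two partners at ωB97M-V/def2-TZVP//B3LYP-D3(BJ)/def2-SVP in the gas phase. Counted from the complex of the two partners the barrier in electronic energy at B3LYP-D3(BJ)/def2-SVP in the gas phase is 9.2 kcal/mol higher than counted from the separated molecules. One caution: in a basis of this size each partner borrows the other's basis functions once the two are close, which lowers the complex and the transition state by a few kcal/mol against the separated molecules (basis-set superposition).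

Now keep the geometries as they are and change the method behind the energy. The barrier in electronic energy above the separated molecules in the gas phase, always with the saddle point and the minima on both sides as optimised at B3LYP-D3(BJ)/def2-SVP, comes to 5.9 kcal/mol at B3LYP-D3(BJ)/def2-SVP, 17.0 kcal/mol at B3LYP/6-31G(d), 11.0 kcal/mol at PBE0-D3(BJ)/def2-TZVP, 8.0 kcal/mol at ωB97X-D/def2-SVP and 13.6 kcal/mol at ωB97M-V/def2-TZVP. Each of these can also be read as a shift from the level of the geometry. Going from B3LYP-D3(BJ)/def2-SVP to B3LYP/6-31G(d)//B3LYP-D3(BJ)/def2-SVP, in electronic energy in the gas phase, raises the barrier, counted from the separated molecules, by 11.1 kcal/mol. Likewise, going from B3LYP-D3(BJ)/def2-SVP to PBE0-D3(BJ)/def2-TZVP//B3LYP-D3(BJ)/def2-SVP, in electronic energy in the gas phase, raises the barrier, counted from the separated molecules, by 5.1 kcal/mol. And going from B3LYP-D3(BJ)/def2-SVP to ωB97X-D/def2-SVP//B3LYP-D3(BJ)/def2-SVP, in electronic energy in the gas phase, raises the barrier, counted from the separated molecules, by 2.1 kcal/mol.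

The continuum models come last. Going from the gas phase to a conductor-like polarizable continuum model of acetonitrile at B3LYP-D3(BJ)/def2-SVP, in electronic energy, raises the barrier, counted from the separated molecules, by 1.2 kcal/mol, and going from the gas phase to the SMD (solvation model based on density) continuum model of acetonitrile at B3LYP-D3(BJ)/def2-SVP, in electronic energy, raises the barrier, counted from the separated molecules, by 1.1 kcal/mol. Then the other solvent: going from the gas phase to a conductor-like polarizable continuum model of toluene at B3LYP-D3(BJ)/def2-SVP, in electronic energy, moves the barrier, counted from the separated molecules, by 0.8 kcal/mol: the two values count as about the same. The second model adds one more entry: going from the gas phase to the SMD (solvation model based on density) continuum model of toluene at B3LYP-D3(BJ)/def2-SVP, in electronic energy, raises the barrier, counted from the separated molecules, by 1.9 kcal/mol.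

That leaves the place where the step leads. The path ends with a reaction energy of -32.7 kcal/mol in electronic energy between the minima at the two ends of the path at ωB97M-V/def2-TZVP//B3LYP-D3(BJ)/def2-SVP in the gas phase. The step shows a reaction energy of -40.7 kcal/mol in electronic energy between the separate, relaxed molecules of the two sides at ωB97M-V/def2-TZVP//B3LYP-D3(BJ)/def2-SVP in the gas phase. The geometry's level yields a reaction energy of -25.0 kcal/mol in electronic energy between the minima at the two ends of the path at B3LYP-D3(BJ)/def2-SVP in the gas phase. The blind forecast of -23.0 kcal/mol for the reaction energy in electronic energy between the separate, relaxed molecules of the two sides at ωB97M-V/def2-TZVP//B3LYP-D3(BJ)/def2-SVP in the gas phase lies 17.7 kcal/mol over the calculated value.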